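Look first at what the forecaster had in front of it: the structures, the bonds that change, the level and the medium. Not one number from the calculation reached it. Here is the step as drawn, with its labels: `c1cc(Cl)ccc1-c1c(/[CH:10]=[N:5]/c2ccc(F)cc2)cccn1.C1OCC[C:1]([N:2]2CCC[C@H]2[C:4]([OH:7])=O)=[CH:6]1>>c1(-c2ncccc2[C@H:10]([NH:5]c2ccc(cc2)F)[C@@H:6]2/[C:1](CCOC2)=[N+:2]2/CCC[C@H]2[C:4](=O)[O-:7])ccc(cc1)Cl`

As drawn, the step is an addition of a proline enamine to an imine.

What can you read off the drawing? The substrate has a double bond between N5 and C10. The pyranone proline enamine has a double bond between C1 and C6, and its carboxylic acid group carries H7 on O7. In the product, C10-C6 and N5-H7 are new bonds, and H7-O7 is lost. C1-C6 and N5-C10 each drop to a single bond, and N2-C1 becomes double. The product bears a formal positive charge on N2 and a formal negative charge on O7.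

So what did the forecaster make of this? It reasoned that the acid would hand H7 to N5 in a cyclic arrangement while C6 attacked C10. The forecaster argued that this acid should activate the imine strongly. It thought that some stabilisation between the partners would have to be given up. It expected the ring carbon C6 to distort as well. From that balance the forecaster judged the height of the barrier.

And the transition state? The forecaster pictured it as fairly early to middling in carbon-carbon bond formation. It reasoned that electron density arriving on N5 would raise the basicity there sharply. The proton should then be well along, with H7-O7 clearly stretched and the proton shared but its transfer incomplete.

How high is the climb, then? Energies are gas-phase electronic energy, measured from the partners' complex. The origin of both energies and geometries is OrbMol v2, a neural network potential. The computation shows a barrier of 17.8 kcal/mol. The blind guess of 12.0 kcal/mol for the barrier was 5.8 kcal/mol too low. Next comes a 2.5 kcal/mol reaction energy between the path's two minima. One conformer and arrangement of the partners was followed, and a lower one may exist.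

Now the geometry, and you begin with the new carbon-carbon bond. The optimised saddle point shows a C10-C6 separation of 2.24 Å in the transition structure, and the forecast of 2.05 Å for C10-C6 ended up 0.19 Å too short. The product shows C10-C6 measuring 1.58 Å at the product end of the path.

What do the bonds around it look like at the saddle point? Bond orders are Wiberg's, taken from GFN2-xTB. The transition state carries a C10-C6 bond order of 0.32 at the saddle point and a C1-C6 bond order of 1.39. For the former imine bond, the same structure has an N5-C10 bond order of 1.37. Around N2 and the carboxyl group you find an N2-C1 bond order of 1.36 and an O7-C4 bond order of 1.43.

That leaves the proton. Its two bonds show an N5-H7 bond order of 0.83 and an H7-O7 bond order of 0.07. On the nitrogen side, the computed structure has an N5-H7 separation of 1.04 Å in the transition structure. The product has N5-H7 measuring 1.02 Å at the path's product end. On the oxygen side, the reactant has H7-O7 of length 0.97 Å at the reactant end of the path. The saddle point has an H7-O7 separation of 1.73 Å at the saddle. The guess of 1.20 Å for H7-O7 proved 0.53 Å too short. The potential approximates ωB97M-V with def2-TZVPD. To agree with DFT on steps of this kind, the energy of the saddle point was lowered by three tenths of a kcal/mol. Zero-point energy is left out of the electronic energies, and a hydrogen moves in this step.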